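`NC(=O)[CH2:9]/[CH:4]=[CH:10]\[CH:6]=[CH:11]/[CH:5]=[CH2:3]>>NC(=O)/[CH:9]=[CH:4]/[CH:10]=[CH:6]\[CH:11]=[CH:5]/[CH3:3]`

`CC(C)(C)[CH2:9]/[CH:4]=[CH:10]\[CH:6]=[CH:11]/[CH:5]=[CH2:3]>>CC(C)(C)/[CH:9]=[CH:4]/[CH:10]=[CH:6]\[CH:11]=[CH:5]/[CH3:3]`

The pair shown is made of two reactions of a single class: from left to right as drawn, a [1,7]-sigmatropic hydrogen shift each time.

Both the carbamoyl member and the tert-butyl member are built on the same open chain of seven carbon atoms, running C9, C4, C10, C6, C11, C5, C3. On the left-hand side of each reaction, C3 is a methylene end of the chain, and C9, at the opposite end, bears the hydrogen H9 and the group that varies. On the right-hand side, the former H9 is bonded to C3, which is now a methyl end, and C9 has lost it. The H9-C3 bond forms and the H9-C9 bond breaks. The bonds C9-C4, C10-C6 and C11-C5 each rise to a double bond, and C4-C10, C6-C11 and C5-C3 each drop to a single bond. One group is changed from one member to the other: the carbamoyl member has a carbamoyl group where the tert-butyl member has a tert-butyl group. On both sides of both reactions this group is bonded directly to C9, an atom whose bonds change, and that atom lies six bonds along the chain from C3.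

The four numbers rest on the structures optimised in the gas phase; either member's reaction energy is a difference between the reactant and the product, each at its lowest located minimum: right-hand side less left-hand side; only the medium changes; the reaction energies stay electronic and at B3LYP-D3(BJ)/def2-SVP; two reaction energies within 1.0 kcal/mol of each other are too close to call; otherwise the more negative one is named as the lower.

The carbamoyl member's reaction energy in the gas phase amounts to -5.1 kcal/mol, the tert-butyl member's to -2.5 kcal/mol; the difference comes to 2.6 kcal/mol, and the lower value belongs to the carbamoyl member.

In a conductor-like polarizable continuum model of toluene the reaction energy of the carbamoyl member is -5.6 kcal/mol and that of the tert-butyl member -2.6 kcal/mol; the carbamoyl member's reaction energy is the lower of the two, by 3.0 kcal/mol.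

Run the tert-butyl member's reaction forwards and the carbamoyl member's backwards, on paper: the energy of that exchange is the tert-butyl member's reaction energy less the carbamoyl member's.

The step from the gas phase to the conductor-like model of toluene changes the reaction energy of the carbamoyl member by -0.5 kcal/mol and that of the tert-butyl member by -0.1 kcal/mol; the difference between the two changes by 0.4 kcal/mol, from +2.6 kcal/mol to +3.0 kcal/mol.

For 140 pairs from 63 reactions of the class, one reaction energy shifts by 0.1 kcal/mol and a pair's difference by 0.1 kcal/mol (median sizes); in eight pairs out of ten the difference changes by 0.3 kcal/mol at most; of 90 pairs with a lower member in the gas phase, that member is still the lower in the conductor-like model of toluene in 88, the other one in none, and the call is too close in 2; this pair is part of that count.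

If the pair is a new one of this class, estimate the difference in the conductor-like model of toluene by the one in the gas phase; eight times out of ten the two lie within 0.3 kcal/mol; the lower member stays the lower in 88 of 90 pairs that can be ranked; for a single reaction energy the median shift, 0.1 kcal/mol, is not above the 0.1 kcal/mol by which a difference changes; the counts compare one setting with the other and give no verdict on the continuum model.

Held against that rule, this pair's difference changes by 0.4 kcal/mol, outside the rule's 0.3 kcal/mol; in the gas phase as in the conductor-like model of toluene, the lower reaction energy belongs to the carbamoyl member.

How often such an estimate holds was counted on some computed cases of the class; for further cases it may hold less often.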